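The forecaster could see the drawn reaction, `CC[C:2]#[N+:8][O-:1].C[C:9](C=O)=[CH2:4]>>CC[C:2]1=[N:8][O:1][C@@:9](C)(C=O)[CH2:4]1`, along with the bonds that change, the level, the medium and what was being asked. Every number of the calculation stayed out of its sight.

As drawn, from left to right, this step is a 1,3-dipolar cycloaddition of a nitrile oxide to an alkene.

Partner A is `CC[C:2]#[N+:8][O-:1]`, which bears O1, C2 and N8, and partner B is `[CH2:4]=[C:9](C)C=O`, which bears C4 and C9. Two bonds form, C2-C4 and O1-C9, and a ring of five atoms closes: C2, N8, O1, C9 and C4. C4 is a methylene end, while C9 bears a methyl group and the aldehyde group. As drawn, C4-C9 drops to a single bond and C2-N8 drops from a triple to a double bond.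

What should the two new bonds look like at the transition state? The forecaster mistook C2 for the nucleophilic end of the dipole, which in a nitrile oxide is the oxygen, and reasoned that C2 would attack the electron-poor C4. It expected C2-C4 to be the shorter contact for that reason. It expected O1-C9 to stay noticeably longer at a carbon carrying both the methyl and the aldehyde groups. Oxygen addition at C9 was thought to lag.

How high should the climb be? The forecaster reasoned that the aldehyde group would help the attack of the dipole carbon. It expected the methyl group on C9 to add some cost on the oxygen side. The s-cis arrangement should carry a cost of its own. It also reasoned that the stabilisation of the complex of the two partners would have to be overcome.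

Where on the path should the transition state lie? The forecaster concluded that it would be early because both new bonds would still be long against their final lengths and the dipole would stay close to linear.

Now the calculation. Its saddle point carries a single imaginary frequency of 370i cm-1. On the carbon side of the ring, the optimised structure has a C2-C4 distance of 2.16 Å at the transition state. The forecast of 2.18 Å for C2-C4 was 0.02 Å too long, which counts as a hit.

At the oxygen end, the same structure has an O1-C9 distance of 2.47 Å. The forecast of 2.48 Å for O1-C9 was 0.01 Å too long, which counts as a hit.

How far have the bonds come on their way to the product? For scale, the path ends with a C2-C4 distance of 1.51 Å at the product end of the path and an O1-C9 distance of 1.46 Å. By bond order is meant the Wiberg bond order in the IAO basis, by charge the IAO charge, at B3LYP-D3(BJ)/def2-SVP. The saddle point shows a bond order of 0.31 for C2-C4 at the transition state and a bond order of 0.15 for O1-C9. C2-C4 has made 31% of its change in bond order, and O1-C9 has made 16% of its change in bond order. On average the two forming bonds stand at 24% of their change in bond order. The blind forecast that the transition state would be early holds: the transition state is early.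

What happens meanwhile to the bonds already present? The saddle point has a bond order of 2.12 for C2-N8 at the transition state, a bond order of 1.58 for C4-C9 and a bond order of 1.41 for N8-O1.

Does the path pause anywhere on the way? The path runs in one stage, and along the path C2-C4 changes before O1-C9. The motion across the saddle point divides between the two contacts: C2-C4 makes up 75% of the stretching of the two forming bonds in the imaginary mode, and O1-C9 makes up 25% of the stretching of the two forming bonds in the imaginary mode.

Which pair of frontier orbitals lies closer in energy? The calculation places the HOMO of partner A at -6.8 eV at B3LYP-D3(BJ)/def2-SVP and the LUMO of partner B at -1.8 eV at B3LYP-D3(BJ)/def2-SVP, and on the other side the HOMO of partner B at -7.1 eV at B3LYP-D3(BJ)/def2-SVP and the LUMO of partner A at 0.5 eV at B3LYP-D3(BJ)/def2-SVP. Set side by side, the gap from the HOMO of partner A to the LUMO of partner B at B3LYP-D3(BJ)/def2-SVP, 4.9 eV, is smaller than the gap from the HOMO of partner B to the LUMO of partner A at B3LYP-D3(BJ)/def2-SVP, 7.6 eV.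

What remains is the energy of the step. Unless something else is named, an energy here is an electronic energy at ωB97M-V/def2-TZVP on geometries from B3LYP-D3(BJ)/def2-SVP in the gas phase and a barrier is counted from the complex of the two partners. Between the two ends of the path lies a reaction energy of -43.0 kcal/mol at ωB97M-V/def2-TZVP//B3LYP-D3(BJ)/def2-SVP in the gas phase, in electronic energy, between the minima at the two ends of the path.

What does reaching the saddle point cost each partner? On distortion, the electronic distortion energy of partner A at B3LYP-D3(BJ)/def2-SVP in the gas phase, 14.8 kcal/mol, is larger than that of partner B, 6.8 kcal/mol. Against that stands an electronic interaction energy of -15.0 kcal/mol between the two distorted partners at the transition state at B3LYP-D3(BJ)/def2-SVP in the gas phase. The 14.8 kcal/mol of electronic energy to distort partner A, the 6.8 kcal/mol of electronic energy to distort partner B and the electronic interaction energy of -15.0 kcal/mol between them add up to the barrier of 6.6 kcal/mol in electronic energy above the separated molecules at B3LYP-D3(BJ)/def2-SVP in the gas phase.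

For the climb from the complex, the calculation arrives at a 16.1 kcal/mol barrier at ωB97M-V/def2-TZVP//B3LYP-D3(BJ)/def2-SVP in the gas phase, in electronic energy, above the complex of the two partners. The blind forecast of 12.0 kcal/mol for the barrier in electronic energy above the complex of the two partners at ωB97M-V/def2-TZVP//B3LYP-D3(BJ)/def2-SVP in the gas phase was 4.1 kcal/mol too low.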